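`CC(C)[CH2:3][C@@H:8](C)[O:7][CH:6]=[O:4]`

Notes to self on this secondary formate. C8 carries a methyl group and the ester oxygen O7. Its neighbour C3 carries an isopropyl group and the hydrogen H3. O7 sits on C6, which holds a hydrogen and the carbonyl oxygen O4.

The step as drawn: `CC(C)[CH2:3][C@@H:8](C)[O:7][CH:6]=[O:4]>>CC(C)/[CH:3]=[CH:8]\C.[O:7]=[CH:6][OH:4]`.

As drawn, from left to right, this step is an ester pyrolysis (syn elimination of an acid from a carboxylic or carbonic ester).

H3-O4 forms, H3-C3 breaks and C8-O7 breaks. O7-C6 rises to a double bond, C6-O4 drops to a single bond and C3-C8 gains double-bond character. The drawing keeps C6 and both oxygens on one fragment, and C3 and C8 end up as the alkene carbons. The reacting atoms form a ring of six atoms at the transition state.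

The forecaster reasoned that the secondary carbon C8 should tolerate positive character better than a primary center. That should lower the barrier somewhat. The forecaster expected the cis alkene to add a small cost in the ring-like transition state. The forecaster reasoned that O4 would be a reasonable acceptor. It reasoned that stretching C8-O7 should run ahead and should make H3 more acidic. The forecaster expected H3-C3 to lengthen before H3-O4 had properly formed, so H3-C3 would change earlier. The forecaster argued that an uphill fragmentation should put the transition state somewhat past the midpoint with recognisable reactant geometry. It concluded that the transition state would be central. It expected a single saddle with no intermediate, so the path should run in one stage.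

Unless something else is named, an energy here is an electronic energy at B3LYP-D3(BJ)/def2-SVP in the gas phase, and a barrier is counted from the minimum at the reactant end of the path. Bond orders are Wiberg bond orders in the IAO basis.

Look at C8-O7 and H3-O4 on the climb, where at 51% of the stretch of the path in which the bonds change the electronic energy at B3LYP-D3(BJ)/def2-SVP in the gas phase is 40.3 kcal/mol above the minimum at the reactant end of the path, with H3-O4 at 1.58 Å (bond order 0.14), H3-C3 at 1.13 Å (0.72), C8-O7 at 2.04 Å (0.49).

Where does the transition state lie? The transition state lies at 65% of the stretch of the path in which the bonds change. The blind forecast that the transition state would be central holds: judged by how far the bond changes have come at the transition state, 52% on average (under 40% early, over 60% late), the transition state is central; the per cent of the stretch says where it lies on the way, which is another measure.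

Two barriers belong here. The climb comes out as a 48.5 kcal/mol barrier in electronic energy above the minimum at the reactant end of the path at ωB97M-V/def2-TZVP//B3LYP-D3(BJ)/def2-SVP in the gas phase. The path itself has a 43.7 kcal/mol barrier in electronic energy above the minimum at the reactant end of the path at B3LYP-D3(BJ)/def2-SVP in the gas phase. The blind forecast of 44.0 kcal/mol for the barrier in electronic energy above the minimum at the reactant end of the path at B3LYP-D3(BJ)/def2-SVP in the gas phase lies 0.3 kcal/mol over the calculated value and counts as a hit.

Now H3, passing from C3 to O4. H3-C3 reaches half of its change at 66% of the stretch of the path in which the bonds change; H3-O4 reaches half of its change at 69% of that stretch. As for the sequence, the blind forecast that H3-C3 would change before H3-O4 along the path stays open: the calculation does not settle it.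

Back to C8-O7 and H3-O4 beyond the saddle point, where at 75% of the stretch of the path in which the bonds change the electronic energy at B3LYP-D3(BJ)/def2-SVP in the gas phase is 38.7 kcal/mol above the minimum at the reactant end of the path, with H3-O4 at 1.16 Å (bond order 0.55), H3-C3 at 1.49 Å (0.26), C8-O7 at 2.16 Å (0.14).

At 75% of that stretch the path is not yet at its end: the energy there lies 28.7 kcal/mol above the minimum at the product end of the path. The whole step has a 10.0 kcal/mol reaction energy in electronic energy between the minima at the two ends of the path at B3LYP-D3(BJ)/def2-SVP in the gas phase. The blind forecast that the path would run in one stage holds: the path has a single stage.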